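`C[N-:1][N+:4]#[C:6]C(F)(F)F.C[C:3](C)=[CH2:8]`

Swap one methyl group on C3 for a methylsulfonyl group: how far does the barrier move, and which of the two new bonds shows the change?

Take `C[N-][N+]#CC(F)(F)F` and `C=C(C)C`, the partners of the methyl member: `C[N-:1][N+:4]#[C:6]C(F)(F)F.C[C:3](C)=[CH2:8]>>C[N:1]1[N:4]=[C:6](C(F)(F)F)[C:3](C)(C)[CH2:8]1`. The methylsulfonyl member replaces one methyl group on C3 with a methylsulfonyl group: `C[N-:1][N+:4]#[C:6]C(F)(F)F.CS(=O)(=O)[C:3](C)=[CH2:8]>>CS(=O)(=O)[C@@:3]1(C)[C:6](C(F)(F)F)=[N:4][N:1](C)[CH2:8]1`. Nothing else differs. In both members C6-C3 forms, N1-C8 forms, and a ring of five atoms closes.

Where the change sits comes straight from the drawing. The new group stands on C3, an atom that gains a bond. C8, the neighbour of C3, is one end of the other new bond. A sceptic wants several things known here. What size has the effect on the barrier? Does it appear at C6-C3, on the substituted atom, or at N1-C8, one atom off? And where does each reaction end?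

Energies need a convention, and here it is plain: the level is ωB97M-V/def2-TZVP//B3LYP-D3(BJ)/def2-SVP in the gas phase and the energies are given in electronic energy, unless something else is named; a barrier is counted from the separated molecules. In the calculation, going from the methyl member to the methylsulfonyl member lowers the barrier in electronic energy above the separated molecules at ωB97M-V/def2-TZVP//B3LYP-D3(BJ)/def2-SVP in the gas phase by 6.6 kcal/mol, from 9.3 kcal/mol to 2.7 kcal/mol. How far does that effect hang on the method? The functional behind the geometries has its own answer: the barrier in electronic energy above the separated molecules at B3LYP-D3(BJ)/def2-SVP in the gas phase for the methylsulfonyl member, -4.4 kcal/mol, is lower than that for the methyl member, 3.9 kcal/mol.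

Which bond does the change touch? Each transition state now has to be examined, bond by bond. Bond orders are Wiberg bond orders in the IAO basis, at B3LYP-D3(BJ)/def2-SVP. Begin on the substituted atom, with the bond that C3 itself receives. The two members are about the same in the C6-C3 distance and the share of its change in bond order that C6-C3 has made, all at the transition state.

Now the bond one atom away from the new group. How long is N1-C8 in each member? N1-C8 at the transition state of the methyl member, 2.42 Å, is longer than that bond at the transition state of the methylsulfonyl member, 2.30 Å. And how far has that bond come? In the calculation, N1-C8 has covered 22% of the way to its product bond order at the transition state of the methyl member, and N1-C8 has covered 27% of the way to its product bond order at the transition state of the methylsulfonyl member. Inside the methylsulfonyl member, how do the two new bonds stand against each other? Here N1-C8 and C6-C3 are about equally far along at the transition state of the methylsulfonyl member. Where do these saddle points lie along the path? The computed answer is that the transition state is early in both members.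

One question remains on the far side of the saddle point: where does each reaction finish? For the two ring products, the reaction energy in electronic energy between the separate, relaxed molecules of the two sides at ωB97M-V/def2-TZVP//B3LYP-D3(BJ)/def2-SVP in the gas phase for the methyl member, -73.0 kcal/mol, is lower than that for the methylsulfonyl member, -70.3 kcal/mol.

Does the barrier go along with the N1-C8 distance at the transition state?

In this pair the lower barrier in electronic energy above the separated molecules at ωB97M-V/def2-TZVP//B3LYP-D3(BJ)/def2-SVP in the gas phase goes with the shorter N1-C8 distance at the transition state.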